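Two molecules meet on the left of the drawing. The molecule `C/[N+:2]([CH2-:9])=[CH:8]/[C:7](C)=[O:1]` has N2 in the middle of a chain of three atoms, with a positive formal charge and a methyl group. C9 is a methylene end with a negative formal charge. C8, joined to N2 by a double bond, bears one hydrogen and an acetyl group, whose carbonyl carbon is C7 and whose oxygen is O1. The molecule `C/[CH:3]=[CH:6]/[N+](=O)[O-]` has the double bond C3-C6: C3 bears a methyl group and C6 a nitro group, and each has one hydrogen. On the right stands `C[N:2]1[CH2:9][C@@H:6]([N+](=O)[O-])[C@H:3](C)[C@H:8]1[C:7](C)=[O:1]`.

The step drawn here, read from left to right, is a 1,3-dipolar cycloaddition of an azomethine ylide to an alkene.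

Reading the two sides of the drawing, two bonds form, C8-C3 and C9-C6, and C3-C6 and N2-C8 each drop to a single bond. The product as drawn holds a five-membered ring with one nitrogen. On that ring the acetyl group stays on C8, the methyl group on C3, the nitro group on C6 and the other methyl group on N2, and C9 is now a ring methylene. The drawn formal charges on N2 and C9 are gone, and the nitro group keeps its own. C8, C3 and C6 are drawn as stereocentres.

The drawing says which atoms end up bonded. What it leaves open is the path between its two sides, and that takes a calculation. The setting, unless another is named: electronic energy, B3LYP-D3(BJ)/def2-SVP, the gas phase, with a barrier measured from the complex of the two partners. By bond order is meant the Wiberg bond order in the IAO basis, by charge the IAO charge.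

How far apart are C8 and C3, and C9 and C6, partway along the path? At 25% of the stretch of the path in which the bonds change, the electronic energy at B3LYP-D3(BJ)/def2-SVP in the gas phase is 12.6 kcal/mol above the complex of the two partners, with C8-C3 at 2.57 Å (bond order 0.15), C9-C6 at 2.65 Å (0.11).

Where does the transition state lie? The transition state lies at 44% of the stretch of the path in which the bonds change. And how far have the bond changes come there? Judged by how far the bond changes have come at the transition state, 28% on average (under 40% early, over 60% late), the transition state is early; the per cent of the stretch says where it lies on the way, which is another measure. In the calculation this transition state is exo, with the acetyl group's carbonyl s-cis to the N2-C8 double bond.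

How high is it? The optimised saddle point stands at a 14.1 kcal/mol barrier above the complex of the two partners, in electronic energy at B3LYP-D3(BJ)/def2-SVP in the gas phase. Beside it stands a 14.2 kcal/mol barrier above the complex of the two partners, in electronic energy at ωB97M-V/def2-TZVP//B3LYP-D3(BJ)/def2-SVP in the gas phase. The path has a single stage.

What are C8-C3 and C9-C6 at the close of that stretch? At 100% of the stretch of the path in which the bonds change, the electronic energy at B3LYP-D3(BJ)/def2-SVP in the gas phase is 23.7 kcal/mol below the complex of the two partners, with C8-C3 at 1.66 Å (bond order 0.90), C9-C6 at 1.66 Å (0.90).

From the point at 100% of that stretch the energy has 6.4 kcal/mol yet to fall to the minimum at the product end of the path. The step comes out with a -30.1 kcal/mol reaction energy between the minima at the two ends of the path, in electronic energy at B3LYP-D3(BJ)/def2-SVP in the gas phase. B3LYP-D3(BJ)/def2-SVP puts this step's reaction energy too high: on the same geometries ωB97M-V/def2-TZVP gives -40.5 kcal/mol.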